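Own notes on this step, forecast first. The forecaster could see the structures on both sides, the bonds that change, the level and the medium. It could see no energy, no length, no bond order and no charge from the calculation.

The step as drawn: `O=[c:4]1[o:6][c:5](-c2ccccc2)[n:8][n:3]1-c1ccc(F)cc1>>O=[C:4]=[O:6].Fc1ccc([N-:3][N+:8]#[C:5]c2ccccc2)cc1`. The step drawn here, read from left to right, is a loss of carbon dioxide from a 1,3,4-oxadiazol-2(3H)-one to a nitrile imine.

Reading the structures first. The reactant is a five-membered ring of two nitrogens, one oxygen and two carbons. The carbonyl oxygen is attached to C4, the phenyl group to C5 and the fluorophenyl group to N3. In the ring as drawn, C5 and N8 share a double bond. C5-O6 breaks and N3-C4 breaks. C4 leaves with O6 and its carbonyl oxygen as carbon dioxide, and C4-O6 rises to a double bond. The open chain of C5, N8 and N3 stays behind, drawn with a triple bond between C5 and N8, a positive charge on N8 and a negative charge on N3. The nitrogen-nitrogen bond stays intact, and each aryl group stays on its atom.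

Now the forecaster's reasoning. The forecaster reasoned that the amide-like N3-C4 and the ester-like C5-O6 would both lose partial double-bond character. It argued that carbon dioxide and a high-energy dipole should lie above the ring in electronic energy. It concluded that the transition state should be late with both breaking bonds already long. The forecaster thought that the phenyl group on C5 would stabilise positive character as O6 departs. It expected the developing triple bond to pull electron density toward C5-N8. It reasoned that N3-C4 would keep conjugation with the fluorophenyl group on N3 and would lag. C5-O6 should therefore stretch further than N3-C4 at the transition state. The forecaster judged that breaking a stabilised ring to release a reactive dipole would need strong heating.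

Now the calculation, starting at the saddle point, which has a single imaginary frequency of 319i cm-1. The mode itself involves both breaking bonds. Of the stretching of the two breaking bonds in the imaginary mode, C5-O6 makes up 54%.

Take the ring oxygen's bond to C5 next. The optimised structure has a C5-O6 distance of 1.36 Å at the reactant end of the path and a C5-O6 distance of 2.31 Å at the transition state. The forecast of 2.05 Å for C5-O6 was 0.26 Å too short.

The ring nitrogen's bond to the carbonyl carbon comes next, with an N3-C4 distance of 1.38 Å at the reactant end of the path and an N3-C4 distance of 1.77 Å at the transition state. The forecast of 1.85 Å for N3-C4 was 0.08 Å too long, which counts as a hit.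

How far has each bond come? One convention goes down here: charges are IAO charges and bond orders are Wiberg bond orders in the IAO basis, at B3LYP-D3(BJ)/def2-SVP. The bond order of C5-O6 at the transition state, 0.15, is smaller than that of N3-C4, 0.53. The bonds that stay in the fragments show a bond order of 2.17 for C5-N8 at the transition state and a bond order of 1.61 for C4-O6. C5-O6 has made 86% of its change in bond order, and N3-C4 has made 54% of its change in bond order. On average the two breaking bonds stand at 70% of their change in bond order. The blind forecast that the transition state would be late holds: this is a late transition state.

As for the sequence, along the path N3-C4 lags behind C5-O6, and along the path the bonds change in one stage.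

Charge comes next, with -0.30 e on O6 at the reactant end of the path and -0.49 e on O6 at the transition state. The other end of the ring has -0.04 e on N3 at the reactant end of the path and -0.14 e on N3 at the transition state.

Now the energies, convention first: barriers are counted from the reactant at its lowest located minimum; unless something else is named they are given in electronic energy, in the gas phase, at ωB97M-V/def2-TZVP//B3LYP-D3(BJ)/def2-SVP. The two sides of the drawn reaction are separated by a reaction energy in electronic energy between the separate, relaxed molecules of the two sides at ωB97M-V/def2-TZVP//B3LYP-D3(BJ)/def2-SVP in the gas phase that comes to 49.0 kcal/mol.

Continuum media come in next. Going from the gas phase to a conductor-like polarizable continuum model of acetonitrile at B3LYP-D3(BJ)/def2-SVP, in electronic energy, lowers the barrier, counted from the reactant at its lowest located minimum, by 2.8 kcal/mol. Going from the gas phase to a conductor-like polarizable continuum model of toluene at B3LYP-D3(BJ)/def2-SVP, in electronic energy, lowers the barrier, counted from the reactant at its lowest located minimum, by 1.4 kcal/mol.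

For the climb itself, with the saddle point and the minima on both sides kept as optimised at B3LYP-D3(BJ)/def2-SVP, the barrier in electronic energy above the reactant at its lowest located minimum in the gas phase comes to 53.6 kcal/mol at B3LYP-D3(BJ)/def2-SVP, 54.3 kcal/mol at B3LYP-D3(BJ)/6-31G(d), 58.5 kcal/mol at M06-2X/6-311+G(d,p), 59.5 kcal/mol at ωB97X-D/def2-TZVP and 60.4 kcal/mol at ωB97M-V/def2-TZVP. The blind forecast of 39.0 kcal/mol for the barrier in electronic energy above the reactant at its lowest located minimum at ωB97M-V/def2-TZVP//B3LYP-D3(BJ)/def2-SVP in the gas phase was 21.4 kcal/mol too low.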